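The bonds to be made and broken are read from the labelled reaction `CN(C)C(=O)[CH:9]=[N+:8]=[N-:6].C[C:4]1=[CH:5]C1>>CN(C)C(=O)[C@@H:9]1[N:8]=[N:6][C@:4]2(C)C[C@H:5]12`. As drawn, from left to right, this step is a 1,3-dipolar cycloaddition of a diazo compound to an alkene. Two bonds form, C9-C5 and N6-C4. C9-N8 drops to a single bond, and C5-C4 drops to a single bond. Every link between labelled atoms on the left of the arrow is still present on the right, and between N8 and N6 a double bond is drawn on each side.

The diazo compound `CN(C)C(=O)[CH:9]=[N+:8]=[N-:6]` holds three of the reacting atoms in a chain, C9, N8 and N6, with a double bond from C9 to N8 and another from N8 to N6. Its formal charges stand on the two nitrogens: positive on the central N8, negative on the terminal N6. C9 bears one hydrogen and the carbonyl carbon of a dimethylamide group, so the carbonyl group stands directly on a reacting atom. The two methyl groups of the amide sit on its unlabelled nitrogen.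

The alkene `C[C:4]1=[CH:5]C1` is a cyclopropene: a three-membered ring of C4, C5 and one unlabelled methylene carbon, with the double bond between C4 and C5. The two alkene carbons carry different groups as drawn. C4 bears a methyl group and no hydrogen, whereas C5 bears one hydrogen. The methylene carbon is bonded to each of them.

The drawn product `CN(C)C(=O)[C@@H:9]1[N:8]=[N:6][C@:4]2(C)C[C@H:5]12` pairs these ends in one way: the amide-bearing C9 is joined to the hydrogen-bearing C5, and the terminal N6 is joined to the methyl-bearing C4. A new ring thus runs through C9, N8, N6, C4 and C5, and it shares the C4 and C5 edge with the three-membered ring, which is retained. The product carries no formal charges. In it, C4 is bonded to N6, C5, the methylene carbon and the methyl group, and so bears no hydrogen. C5 is bonded to C9, C4, the methylene carbon and its hydrogen. C9 is bonded to N8, C5, the carbonyl carbon and its hydrogen. The drawing assigns a configuration at each of these three carbons.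

How far a bond has come means the share that it has made of its change in Wiberg bond order between the path's two ends; energies are electronic, at B3LYP-D3(BJ)/def2-SVP, in the gas phase, counted from the complex of the two partners. The barrier comes to 15.7 kcal/mol, the reaction energy to -45.4 kcal/mol. At the saddle point C9-C5 measures 2.28 Å (bond order 0.28) and N6-C4 measures 2.34 Å (bond order 0.23). 26%: so far, on the mean, the two forming bonds have come at the saddle point; over 657 steps of the class, computed alike, the median is 34%, and the middle eight tenths run from 27% to 39%: this step lies at the lower edge of that span, within a point of its end. Up to a reaction energy of -23.3 kcal/mol, their median, these steps make up the more downhill half, with saddle points at a median of 32%; the other half at 37%: in this class the bonds have come less far at the saddle points of the more downhill steps; this step is of the more downhill half. Three classes computed alike, in the order of their median reaction energies, each with that median and with the median of how far the bonds have come at its saddle points: a loss of carbon dioxide from a dioxazolone to an isocyanate (the Lossen type), 65 steps: -46.0 kcal/mol, 45%; this step's class, 657 steps: -23.3 kcal/mol, 34%; a Diels-Alder reaction of an azine with an alkene, 210 steps: -7.0 kcal/mol, 42%. In this step's class the bonds have come within 7 points of the class's median in eight of ten or more of the steps: so much to allow for on a next step of the class; less far the more downhill that next step is. At the more reliable ωB97M-V/def2-TZVP the median reaction energy for this step's class would be about -31 kcal/mol in place of -23.3 kcal/mol. At ωB97M-V/def2-TZVP the median reaction energy for the Diels-Alder reaction of an azine with an alkene would be about -13 kcal/mol in place of -7.0 kcal/mol.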